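Every bond, every ring and the whole atom list stay the same on both sides of this step, and the two ends are drawn alike. You asked what this one turn costs, and here is the molecule.

`C1[CH2:5][N:1]([C:4]([c:3]2c(c(-c3cccc(-n4ncc(C(=O)O)c4C4CC4)c3)cc[cH:6]2)F)=[O:2])[CH2:7]C2(CCCC2)C1`

The moving part is C4-N1. C4 carries O2 and is bonded to C3 of a benzene ring, with a fluorine on the neighbouring ring carbon. N1 sits in a piperidine ring, flanked by C5 and C7, and C7 stands beside the spiro carbon shared with a cyclopentane. Beyond the fluorine, a second benzene ring leads to a pyrazole bearing a carboxylic acid and a cyclopropyl group. The step is a rotation about the bond from carbon to nitrogen in a tertiary amide. Our numbers have one origin. Behind energies and geometries stands OrbMol v2, which is a neural network potential.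

The forecaster read the drawing alone and took the partial double bond between C4 and N1 as the moving part, reasoning that losing the donation of the nitrogen lone pair into the carbonyl set most of the barrier. At the transition state the forecaster pictured the nitrogen going pyramidal, with its lone pair lying roughly in the carbonyl plane. Starting from an ordinary dialkyl amide, the forecaster reasoned that the aryl group trimmed the cost, by competing weakly for the carbonyl's electron demand and by crowding the planar starting form. The ortho fluorine was thought to push the ring well out of the amide plane, limiting conjugation while adding dipole repulsion with O2 and some strain. An isolated molecule, the forecaster added, had no surroundings to stabilise the polar planar amide, which took the barrier down further. The spiro cyclopentane beyond C7 was judged remote, worth a small bias between the rotamers, and the pyrazole acid a spectator. The forecaster then settled on a figure for the barrier and on a stretch of the axis.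

Now open the calculation. The potential was built to copy ωB97M-V/def2-TZVPD. Take the energies in order. The measure is gas-phase electronic energy, from the starting form. The path crosses a saddle point 15.7 kcal/mol above the start. The path was traced from one starting conformer. On the barrier the forecaster gave 14.5 kcal/mol, which is 1.2 kcal/mol too low. The end minus the start is 0.1 kcal/mol, too little to call one the lower.

Now follow the atoms around the axis. The side of O2 is held by C7 at the start and by C5 at the end. The dihedral angle O2-C4-N1-C5 is about 175° at the start, 62° at the saddle point and about 0° at the end. At the start the torsion O2-C4-N1-C7 is about -5°, at the saddle point -62°, at the end about -170°. At the saddle point both groups on N1 lean toward O2, one on each face of the carbonyl plane. At the start C4-N1 is 1.35 Å, at the transition state 1.43 Å, at the end 1.36 Å. For the axis at the transition state the forecast was 1.44 Å, 0.01 Å too long. At the start the sum of the three bond angles at N1 is 360°, at the transition state about 335°, at the end 359°. At the start C4-O2 is 1.22 Å, at the transition state 1.20 Å, at the end 1.22 Å, and C4-C3 passes from 1.51 Å at the start to 1.50 Å at the saddle and to 1.51 Å at the end. The group joined through C3-C4 turns as well. The tilt about C3-C4, counted from flat, goes from about 60° at the start to about 45° at the transition state and to about 85° at the end. Only one of the two paths over the top was calculated.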